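I look at the drawing first: `O=C1CC[N+:8](=[CH2:7])[N-:9]1.Fc1ccc(C[C:6]#[CH:2])cc1>>O=C1CC[N:8]2[CH2:7][C:6](Cc3ccc(F)cc3)=[CH:2][N:9]12`. N9 sits right next to the carbonyl carbon, in a five-membered ring. N8 is its ring neighbour and carries the bare methylene C7, which has no substituent. On the other partner, C2 is the terminal alkyne carbon with its hydrogen. C6 carries a methylene group that leads to a para-fluorophenyl ring. Two bonds must form: C7-C6 and N9-C2. C7-N8 drops to a single bond. C6-C2 is triple on the left and double on the right. The product holds two five-membered rings that share a nitrogen-nitrogen bond. The step drawn here, read from left to right, is a 1,3-dipolar cycloaddition of an azomethine imine to an alkyne.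

What should such a pair do? The forecaster reasoned that the dipole is already bent close to the shape the new ring needs, and that the linear alkyne is easily approached. The forecaster judged the group on C6 electronically neutral. The forecaster expected a barrier above that of an electron-poor alkyne and below that of a simple diene cycloaddition. The forecaster reasoned that a carbon-nitrogen pi bond and one alkyne pi bond are traded for two strong sigma bonds. Quenching the charge separation of the dipole should add to that, and the step should run downhill beyond what an alkene partner would give.

Now I need a zero and a kind of energy before I commit to a height. Unless something else is named, an energy here is an electronic energy at ωB97M-V/def2-TZVP on geometries from B3LYP-D3(BJ)/def2-SVP in the gas phase and a barrier is counted from the separated molecules. On that footing I write down an 8.8 kcal/mol barrier in electronic energy above the separated molecules at ωB97M-V/def2-TZVP//B3LYP-D3(BJ)/def2-SVP in the gas phase. The blind forecast of 15.0 kcal/mol for the barrier in electronic energy above the separated molecules at ωB97M-V/def2-TZVP//B3LYP-D3(BJ)/def2-SVP in the gas phase proved 6.2 kcal/mol too high.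

That is one number for one saddle point, and I go on from the bare energy. Zero-point energy comes in now, and with it I get a 10.2 kcal/mol barrier in electronic energy with zero-point energy above the separated molecules at ωB97M-V/def2-TZVP//B3LYP-D3(BJ)/def2-SVP in the gas phase. The enthalpy of activation is the heat content of the saddle point minus that of the starting molecules, with vibrations and thermal motion counted in. Enthalpy brings a 9.6 kcal/mol barrier in enthalpy above the separated molecules at ωB97M-V/def2-TZVP//B3LYP-D3(BJ)/def2-SVP in the gas phase. Free energy is my next stop, and I note a 23.9 kcal/mol barrier in free energy (harmonic, 1 atm) above the separated molecules at ωB97M-V/def2-TZVP//B3LYP-D3(BJ)/def2-SVP in the gas phase. The low modes get their own treatment now, which leaves me with a 24.4 kcal/mol barrier in free energy (low modes after Grimme, 1 atm) above the separated molecules at ωB97M-V/def2-TZVP//B3LYP-D3(BJ)/def2-SVP in the gas phase. The standard state is the last switch. The harmonic count gives a 22.0 kcal/mol barrier in free energy (harmonic, 1 M) above the separated molecules at ωB97M-V/def2-TZVP//B3LYP-D3(BJ)/def2-SVP in the gas phase. The count with the treated low modes gives a 22.5 kcal/mol barrier in free energy (low modes after Grimme, 1 M) above the separated molecules at ωB97M-V/def2-TZVP//B3LYP-D3(BJ)/def2-SVP in the gas phase.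

Now I move the zero. The other place to count from is the complex of the two partners. From there I have an 18.2 kcal/mol barrier in electronic energy above the complex of the two partners at ωB97M-V/def2-TZVP//B3LYP-D3(BJ)/def2-SVP in the gas phase. The free-energy version with the treated low modes is a 19.8 kcal/mol barrier in free energy (low modes after Grimme, 1 atm) above the complex of the two partners at ωB97M-V/def2-TZVP//B3LYP-D3(BJ)/def2-SVP in the gas phase. How far apart do the two zeros lie? Counted from the complex of the two partners the barrier in electronic energy at B3LYP-D3(BJ)/def2-SVP in the gas phase is 10.7 kcal/mol higher than counted from the separated molecules. Keep basis-set superposition in mind: with a double-zeta basis, partners that sit close use each other's basis functions, so the complex and the saddle point both come out a few kcal/mol too low relative to the separated molecules.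

Last, I ask where the step leads. The path ends with a reaction energy that comes to -50.7 kcal/mol in electronic energy between the minima at the two ends of the path at ωB97M-V/def2-TZVP//B3LYP-D3(BJ)/def2-SVP in the gas phase. The geometry method has a reaction energy that comes to -51.7 kcal/mol in electronic energy between the minima at the two ends of the path at B3LYP-D3(BJ)/def2-SVP in the gas phase. The separate molecules give a reaction energy that comes to -60.1 kcal/mol in electronic energy between the separate, relaxed molecules of the two sides at ωB97M-V/def2-TZVP//B3LYP-D3(BJ)/def2-SVP in the gas phase. The blind forecast of -57.0 kcal/mol for the reaction energy in electronic energy between the separate, relaxed molecules of the two sides at ωB97M-V/def2-TZVP//B3LYP-D3(BJ)/def2-SVP in the gas phase proved 3.1 kcal/mol too high.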